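`[CH:4]#[N+:3][O-:9].O=C(OCc1ccccc1)[CH:2]=[CH2:6]`

Two bonds have to be made, C4-C6 and O9-C2, and none is drawn as broken, in the step `[CH:4]#[N+:3][O-:9].O=C(OCc1ccccc1)[CH:2]=[CH2:6]>>O=C(OCc1ccccc1)[C@@H:2]1[O:9][N:3]=[CH:4][CH2:6]1`. C6-C2 drops to a single bond, and C4-N3 goes from the triple bond drawn on the left to the double bond drawn on the right. The step drawn here, read from left to right, is a 1,3-dipolar cycloaddition of a nitrile oxide to an alkene.

The nitrile oxide is a chain of C4, N3 and O9: C4 bears one hydrogen, N3 the formal positive charge and O9 the formal negative charge. The alkene has C6 as its methylene end and C2 as the carbon that bears the ester group. C4 and O9 are the two ends of the chain, and C6 and C2 are the two ends of the alkene, so joining them closes a ring of five atoms: C2, O9, N3, C4, C6. Neither N3 nor O9 carries a formal charge in `O=C(OCc1ccccc1)[C@H:2]1[CH2:6][CH:4]=[N:3][O:9]1`. C2 there has four different neighbours: one hydrogen, the ester carbon, O9 and C6. The ester group with its benzyl end is drawn alike on both sides, and C4 keeps its hydrogen.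

The drawing leaves open where the transition state lies, how high it stands and in what sequence C4-C6 and O9-C2 form. For these the calculation has to speak. The setting, unless another is named: electronic energy, B3LYP-D3(BJ)/def2-SVP, the gas phase, with a barrier measured from the complex of the two partners. By bond order is meant the Wiberg bond order in the IAO basis.

Where does the transition state lie? 30% of the stretch of the path in which the bonds change lies before the transition state. The bonds to look at there are C4-C6 and O9-C2. 30% of the way along the stretch of the path in which the bonds change, the electronic energy at B3LYP-D3(BJ)/def2-SVP in the gas phase lies 16.4 kcal/mol above the complex of the two partners; C4-C6 measures 2.15 Å (bond order 0.33), O9-C2 measures 2.45 Å (0.18).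

How high is the climb to that point? The calculation gives a 16.4 kcal/mol barrier at B3LYP-D3(BJ)/def2-SVP in the gas phase, in electronic energy, above the complex of the two partners. Beside it stands a 19.3 kcal/mol barrier at ωB97M-V/def2-TZVP//B3LYP-D3(BJ)/def2-SVP in the gas phase, in electronic energy, above the complex of the two partners.

How far have the two new bonds come at the transition state? Early or late is judged here by the bond orders: on average the two forming bonds have come 26% of their way at the transition state (early under 40%, late over 60%), which makes it early; the place on the way, in per cent of the stretch, is a second measure.

Do C4-C6 and O9-C2 change together or one after the other? Along the path C4-C6 changes before O9-C2. C4-C6 is half changed at 40% of the stretch of the path in which the bonds change, and O9-C2 is half changed at 59% of that stretch. Along the path the bonds change in one stage.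

And what of O9-C2 and C4-C6 further along the stretch? 98% of the way along the stretch of the path in which the bonds change, the electronic energy at B3LYP-D3(BJ)/def2-SVP in the gas phase lies 25.3 kcal/mol below the complex of the two partners; C4-C6 measures 1.52 Å (bond order 0.99), O9-C2 measures 1.63 Å (0.82). From the point at 98% of that stretch the energy has 5.5 kcal/mol yet to fall to the minimum at the product end of the path. The step comes out with a reaction energy of -30.8 kcal/mol at B3LYP-D3(BJ)/def2-SVP in the gas phase, in electronic energy, between the minima at the two ends of the path. With the geometries unchanged, a better level, ωB97M-V/def2-TZVP, gives this step a reaction energy of -38.8 kcal/mol.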